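The molecule `O=C(C(F)(F)F)[C:10](=[CH2:9])/[CH:7]=[CH:1]\[CH:3]=[CH:2]/[CH3:11]` is an open chain with a different group at each end. At one end stands the methyl carbon C11, bonded to C2, and one of its hydrogens will be called H11. C2 is double-bonded to C3, C3 is singly bonded to C1, and C1 is double-bonded to C7. C7 is joined to C10. C10 carries no hydrogen: it bears the methylene carbon C9 through a double bond, and it also bears the trifluoroacetyl group. C1, C2, C3 and C7 each carry one hydrogen.

Where can H11 go? Two carbons of the chain can receive it. The first path is drawn as `O=C(C(F)(F)F)[C:10](=[CH2:9])/[CH:7]=[CH:1]\[CH:3]=[CH:2]/[CH3:11]>>O=C(C(F)(F)F)/[C:10]([CH3:9])=[CH:7]/[CH:1]=[CH:3]\[CH:2]=[CH2:11]`, the one-seven hydrogen shift to EZ-alkenes. Here H11-C11 breaks and H11-C9 forms. C11-C2, C3-C1 and C7-C10 each rise to a double bond, while C2-C3, C1-C7 and C10-C9 each drop to a single bond. The second path is drawn as `C=C(C(=O)C(F)(F)F)/[CH:7]=[CH:1]\[CH:3]=[CH:2]/[CH3:11]>>C=C(C(=O)C(F)(F)F)[CH2:7]/[CH:1]=[CH:3]\[CH:2]=[CH2:11]`, the one-five hydrogen shift to Z-alkene. H11-C11 breaks here too, and H11-C7 forms. C11-C2 and C3-C1 rise to double bonds, while C2-C3 and C1-C7 drop to single bonds. The methylene group and the trifluoroacetyl group stay on their carbon as drawn.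

Which shift should need the smaller climb? The forecaster pictured the one-five shift as a compact cyclic array with its termini bent toward each other. It reasoned that the one-seven shift would have a longer chain that could twist into a helix. It argued that the extra carbons would ease the bending of the termini. The forecaster thought that the trifluoroacetyl group on C10 should help a polarized transfer of the hydrogen to C9. The forecaster reasoned that the one-seven product would keep the whole chain in conjugation with the carbonyl, and that the one-five product would break that conjugation. The forecaster expected that the one-seven hydrogen shift would have the lower barrier, and it guessed a definite gap between the two.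

Energies are given in electronic energy at ωB97M-V/def2-TZVP//B3LYP-D3(BJ)/def2-SVP in the gas phase and a barrier is counted from the reactant at its lowest located minimum, unless something else is named. The blind forecast that the one-seven hydrogen shift to EZ-alkenes path would have the lower barrier holds: the barrier in electronic energy above the reactant at its lowest located minimum at ωB97M-V/def2-TZVP//B3LYP-D3(BJ)/def2-SVP in the gas phase on the one-five hydrogen shift to Z-alkene path, 38.6 kcal/mol, is higher than that on the one-seven hydrogen shift to EZ-alkenes path, 22.6 kcal/mol. As for the size of the gap, the blind forecast of 7.0 kcal/mol for the gap by which the one-seven hydrogen shift to EZ-alkenes path would lie below the other, both barriers taken in electronic energy above the reactant at its lowest located minimum at ωB97M-V/def2-TZVP//B3LYP-D3(BJ)/def2-SVP in the gas phase, came out 9.0 kcal/mol too small.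

The one-seven hydrogen shift to EZ-alkenes path is favoured over the one-five hydrogen shift to Z-alkene path, of the paths computed. In numbers, the barrier in electronic energy above the reactant at its lowest located minimum at ωB97M-V/def2-TZVP//B3LYP-D3(BJ)/def2-SVP in the gas phase of the one-five hydrogen shift to Z-alkene path lies 16.0 kcal/mol above that of the one-seven hydrogen shift to EZ-alkenes path.

The two transition states come next, and the bond orders are of Wiberg's kind, in the IAO basis, at B3LYP-D3(BJ)/def2-SVP. At each of them one question is put: how far has the incoming bond to the hydrogen come? H11-C9 has covered 48% of the way to its product bond order at the transition state of the one-seven hydrogen shift to EZ-alkenes path. At the transition state of the one-seven hydrogen shift to EZ-alkenes path, H11-C11 and H11-C9 are about equally far along. H11-C7 has covered 47% of the way to its product bond order at the transition state of the one-five hydrogen shift to Z-alkene path. At the transition state of the one-five hydrogen shift to Z-alkene path, H11-C11 and H11-C7 are about equally far along.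

Where does each saddle point stand along its path? The transition state is central in both paths. The two paths are about the same in the mean share of their change in bond order that the two forming and breaking bonds have made, the share of its change in bond order that H11-C11 has made and the synchronicity, all at the transition state.

The drawn products are another matter. In the one-seven product, C11-C2, C3-C1 and C7-C10 are double bonds in one unbroken line with the carbonyl of the trifluoroacetyl group. In the one-five product, C7 bears two hydrogens and stands between the C11-C2 and C3-C1 double bonds on one side and the carbon with the trifluoroacetyl group on the other. Now the energy of each product against the reactant: the reaction energy in electronic energy between the reactant and the product, each at its lowest located minimum at ωB97M-V/def2-TZVP//B3LYP-D3(BJ)/def2-SVP in the gas phase on the one-five hydrogen shift to Z-alkene path, 0.5 kcal/mol, is higher than that on the one-seven hydrogen shift to EZ-alkenes path, -4.9 kcal/mol.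

The method behind the geometries offers a second view of the barriers: the barrier in electronic energy above the reactant at its lowest located minimum at B3LYP-D3(BJ)/def2-SVP in the gas phase on the one-five hydrogen shift to Z-alkene path, 36.0 kcal/mol, is higher than that on the one-seven hydrogen shift to EZ-alkenes path, 14.9 kcal/mol.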